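Picture what the forecaster had on the desk: two drawn molecules, the drawn product, the list of bonds that change, and the method to be used. What was missing? Every number of the calculation. Here is the whole reaction as drawn: `Br[c:6]1o[cH:2][cH:8][cH:3]1.CO/[CH:9]=[CH:5]/C#N>>CO[C@@H:9]1[C@H:2]2O[C@:6](Br)([CH:3]=[CH:8]2)[C@H:5]1C#N`.

Read the structures with me. Partner A is `Br[c:6]1[cH:3][cH:8][cH:2]o1`, which bears C2, C3, C6 and C8, and partner B is `CO/[CH:9]=[CH:5]/C#N`, which bears C5 and C9. The five-membered ring has an oxygen between C6 and C2, and C6 bears the bromine. In the alkene, C9 bears the methoxy group and C5 the cyano group. Two new bonds are needed, C6-C5 forms and C2-C9 forms, and the ring oxygen ends up as a bridge in a bicyclic product. The reacting atoms close a ring of six at the saddle point, and the approach is exo.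

How did the forecaster get from there to a barrier? The forecaster reasoned that the ring gives up part of its stabilisation on the way to the bicyclic adduct, so that the barrier should lie above that of an open-chain diene. It reasoned that the two opposed groups on the alkene would ease the approach only slightly. On the lengths, the forecaster thought that C6 would be the more awkward end to approach, with its bromine and its future as a quaternary bridgehead. It reasoned that the bromine would also make that end less nucleophilic. The unsubstituted C2 and the methoxy-bearing C9 should therefore make the more advanced contact, and C6-C5 was expected to be the longer of the two. As for the position of the saddle point, the forecaster argued that the ring's stabilisation would have to be disturbed before bonding pays, so that the transition state should not be early. The forecaster concluded that it would be central.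

Now to the optimised geometry, one bond at a time. At the bromine end you find C6-C5 measuring 2.36 Å at the transition state. For this contact, the forecast of 2.35 Å for C6-C5 was 0.01 Å too short, which counts as a hit. And the other end? There the saddle point has C2-C9 measuring 1.87 Å. The forecast of 2.15 Å for C2-C9 was 0.28 Å too long. For scale, the path finishes with C6-C5 measuring 1.58 Å at the product end of the path and C2-C9 measuring 1.58 Å.

How far have the bonds come electronically? A convention is needed before that: by bond order is meant the Wiberg bond order in the IAO basis, by charge the IAO charge, at B3LYP-D3(BJ)/def2-SVP. With that settled, C6-C5 stands at 33% of its change in bond order at the transition state, and C2-C9 stands at 62% of its change in bond order. Looking at both, the two forming bonds have made 48% of their change in bond order on average. On where the saddle point lies, the blind forecast that the transition state would be central holds: the saddle point is central.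

Does charge move between the two molecules? In the calculation, partner A has given up 0.17 e of charge at the transition state.

What does it cost to get there? Another convention: unless something else is named, an energy here is a free energy (low modes after Grimme, 1 atm) at PBE0-D3(BJ)/def2-SVP on geometries from B3LYP-D3(BJ)/def2-SVP in the gas phase, and a barrier is counted from the separated molecules. Begin with the two molecules bent into shape. The analysis asks for 23.8 kcal/mol of electronic energy to distort partner A into its transition-state shape at B3LYP-D3(BJ)/def2-SVP in the gas phase. The alkene in turn needs 21.6 kcal/mol of electronic energy to distort partner B into its transition-state shape at B3LYP-D3(BJ)/def2-SVP in the gas phase. Against these stands an electronic interaction energy of -20.6 kcal/mol between the two distorted partners at the transition state at B3LYP-D3(BJ)/def2-SVP in the gas phase. The outcome of that analysis is a 24.9 kcal/mol barrier in electronic energy above the separated molecules at B3LYP-D3(BJ)/def2-SVP in the gas phase. The product side comes with a reaction energy in free energy (low modes after Grimme, 1 atm) between the separate, relaxed molecules of the two sides at PBE0-D3(BJ)/def2-SVP//B3LYP-D3(BJ)/def2-SVP in the gas phase that comes to 6.0 kcal/mol. That leaves the height you have been waiting for, and the calculation returns a 36.2 kcal/mol barrier in free energy (low modes after Grimme, 1 atm) above the separated molecules at PBE0-D3(BJ)/def2-SVP//B3LYP-D3(BJ)/def2-SVP in the gas phase. Concerning this height, the blind forecast of 27.0 kcal/mol for the barrier in free energy (low modes after Grimme, 1 atm) above the separated molecules at PBE0-D3(BJ)/def2-SVP//B3LYP-D3(BJ)/def2-SVP in the gas phase was 9.2 kcal/mol too low.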